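`C[Si](C)(C)[N:4]=[N+:6]=[N-:3].C[C:7](C=O)=[CH2:5]`

Trimethylsilyl azide, `C[Si](C)(C)[N:4]=[N+:6]=[N-:3]`, carries its silyl group on N4, and N3 is the other end of the azide. The alkene has a methylene end, C5, and a carbon, C7, that bears two groups. One of them is a methyl group in both reactions. The other is the position that varies: a formyl group in `[CH2:5]=[C:7](C)C=O`, a methyl group in `[CH2:5]=[C:7](C)C`. The two bonds that form are N4-C5 and N3-C7. The varied group sits directly on C7, an atom that gains a bond.

What should that one group do to the barrier? From the structures one would expect the formyl group to lower the empty orbital of the alkene and to pull electron density out of the double bond. The forecaster reasoned that the azide would act as a nucleophilic dipole. It thought that the filled orbital of the azide meeting that empty orbital would control the reaction. The methyl group was thought to do the opposite and to leave an ordinary unactivated alkene. The forecaster expected the formyl member to have the lower barrier and gave a figure for the gap.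

Barriers are counted from the separated molecules; unless something else is named they are given in electronic energy, in the gas phase, at ωB97M-V/def2-TZVP//B3LYP-D3(BJ)/def2-SVP. The blind forecast that the formyl member would have the lower barrier holds: the barrier in electronic energy above the separated molecules at ωB97M-V/def2-TZVP//B3LYP-D3(BJ)/def2-SVP in the gas phase for the methyl member, 24.8 kcal/mol, is higher than that for the formyl member, 20.8 kcal/mol. The blind forecast of 5.0 kcal/mol for the gap by which the formyl member would lie below the other, both barriers taken in electronic energy above the separated molecules at ωB97M-V/def2-TZVP//B3LYP-D3(BJ)/def2-SVP in the gas phase, came out 1.0 kcal/mol too large, which counts as a hit. The barrier in electronic energy above the separated molecules at ωB97M-V/def2-TZVP//B3LYP-D3(BJ)/def2-SVP in the gas phase of the formyl member lies 4.0 kcal/mol below that of the methyl member. The barrier in electronic energy above the separated molecules at B3LYP-D3(BJ)/def2-SVP in the gas phase for the methyl member, 18.9 kcal/mol, is higher than that for the formyl member, 14.6 kcal/mol.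

What does the change at C7 do to the transition state? Bond orders are Wiberg bond orders in the IAO basis, at B3LYP-D3(BJ)/def2-SVP. The question goes to N3-C7, the new bond at the carbon that carries the varied group. N3-C7 at the transition state of the methyl member, 2.13 Å, is shorter than that bond at the transition state of the formyl member, 2.26 Å, and the share of its change in bond order that N3-C7 has made at the transition state of the methyl member, 38%, is larger than that at the transition state of the formyl member, 31%.

N4-C5 is the other new bond, at the methylene end of the alkene. N4-C5 at the transition state of the formyl member, 1.97 Å, is shorter than that bond at the transition state of the methyl member, 2.12 Å, and the share of its change in bond order that N4-C5 has made at the transition state of the formyl member, 48%, is larger than that at the transition state of the methyl member, 37%.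

How evenly do the two new bonds form inside each member? N4-C5 at the transition state of the methyl member, 2.12 Å, and N3-C7, 2.13 Å, are about the same, whereas N4-C5 at the transition state of the formyl member, 1.97 Å, is shorter than N3-C7, 2.26 Å. Along the path, the transition state is early in both members.

Where does the step end? Both reactions close a five-membered ring, `C[C@@]1(C=O)CN([Si](C)(C)C)N=N1` with the formyl group and `CC1(C)CN([Si](C)(C)C)N=N1` with the methyl group. The reaction energy in electronic energy between the separate, relaxed molecules of the two sides at ωB97M-V/def2-TZVP//B3LYP-D3(BJ)/def2-SVP in the gas phase for the methyl member, -24.2 kcal/mol, is lower than that for the formyl member, -20.4 kcal/mol.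

Does the N4-C5 distance at the transition state go along with the barrier in this pair?

In this pair the lower barrier in electronic energy above the separated molecules at ωB97M-V/def2-TZVP//B3LYP-D3(BJ)/def2-SVP in the gas phase goes with the shorter N4-C5 distance at the transition state.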